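`[N-:6]=[N+:8]=[O:7].CCOC(=O)[C:2]#[CH:5]`

The ring of atoms in which the bonds change has five members, O7, N8, N6, C2 and C5, and the reaction as drawn is `[N-:6]=[N+:8]=[O:7].CCOC(=O)[C:2]#[CH:5]>>CCOC(=O)[c:2]1[n:6][n:8][o:7][cH:5]1`. As drawn, from left to right, this step is a 1,3-dipolar cycloaddition of nitrous oxide to an alkyne. The left side holds two molecules. Nitrous oxide, `[N-:6]=[N+:8]=[O:7]`, is an open chain of three atoms with N8 in the middle: N6 at one end bears the formal negative charge, N8 bears the formal positive charge, and O7 stands at the other end. Ethyl propiolate, `CCOC(=O)[C:2]#[CH:5]`, is a terminal alkyne: C5 carries the one hydrogen of the triple bond, and C2 carries the ethyl ester group through its carbonyl carbon. The right side holds one molecule, `CCOC(=O)[c:2]1[n:6][n:8][o:7][cH:5]1`, an oxadiazole ring with the ethyl ester group on C2 and the hydrogen on C5. Two bonds form: O7-C5 is new at the hydrogen-bearing carbon, and N6-C2 is new at the ester-bearing carbon. O7-N8 drops to a single bond, and C5-C2 drops to a double bond. The formal charges on N6 and N8 are absent from the drawn product. Nothing is given off: the atoms of both molecules on the left all appear in the one on the right. Both reaction energies are differences between the separate, relaxed molecules of the two sides, product side less reactant side; everything here is at B3LYP-D3(BJ)/def2-SVP in the gas phase, the geometries and harmonic frequencies too; throughout this class two molecules become one; each species counts as an ideal gas at 1 atm, 298.15 K; what is called the entropy term is minus the temperature times the change of entropy: plus where entropy is lost, minus where it is gained. This step's reaction energy is -48.4 kcal/mol in electronic energy and -34.0 kcal/mol in free energy: a correction of +14.4 kcal/mol. +12.3 kcal/mol is the entropy term by itself: two freely moving molecules have become one, which trades translation and rotation for vibration; the remaining +2.1 kcal/mol of the correction comes from zero-point energy and thermal enthalpy. Over 30,148 computed steps of every class in which two molecules become one (up to 28 non-hydrogen atoms), the corrections centre on a median of +18.1 kcal/mol, with four in five between +16.0 kcal/mol and +19.8 kcal/mol; so the rule by the count of molecules reads, for a step of no known class: its electronic reaction energy plus 18.1 kcal/mol, with 2.1 kcal/mol as the margin. The margin is too narrow for some kinds of joining, though, whose correction is only about 15 kcal/mol. Taken by itself, this class has 119 counted steps with a median correction of +15.0 kcal/mol, and +14.5 kcal/mol to +16.3 kcal/mol holds four in five; the step told here stands under that range. On a further step of the class the estimate of the reaction energy in free energy is its electronic reaction energy plus 15.0 kcal/mol, with a margin of 1.3 kcal/mol, that range's farthest reach from its median, which covers at least four in five of the counted steps; neither margin says how accurate a reaction energy is at this level: each measures the spread of the correction. This step by the count of molecules: -30.3 kcal/mol, against -34.0 kcal/mol from the calculation, a gap of 3.7 kcal/mol, outside the count's margin of 2.1 kcal/mol. With the class's median instead, -48.4 kcal/mol plus 15.0 kcal/mol makes -33.4 kcal/mol, 0.6 kcal/mol away from the computed -34.0 kcal/mol, inside the class's margin of 1.3 kcal/mol; of the two the class's rule lands nearer; a step beyond the end of the class's range that lies nearer the median can still lie inside the class's margin, which is that range's longer side.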